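Groups on the reacting atoms, straight from the drawing: `[CH:1]#[N+:7][CH2-:5].c1ccc(CC[C:3]#[CH:8])cc1>>c1ccc(CC[C:3]2=[CH:8][CH2:5][N:7]=[CH:1]2)cc1`.

As drawn, from left to right, this step is a 1,3-dipolar cycloaddition of a nitrile ylide to an alkyne.

Left side, the ylide: a chain of three atoms with N7 in the middle, carrying a formal plus charge. C1 has one hydrogen and a triple bond to N7. C5 is a methylene end with a formal minus charge. The other partner is a terminal alkyne. C8 bears one hydrogen and its triple bond to C3. C3 bears a chain of two methylene groups in a row that ends in a phenyl ring.

The product side is one molecule, with a five-membered ring of four carbons and one nitrogen: C1, C3, C8, C5 and N7. It has no formal charges. Two bonds are new. C1-C3 joins the hydrogen-bearing end of the ylide to the alkyne carbon with the chain, and C5-C8 joins the methylene end to the alkyne carbon with the hydrogen. No link between two atoms is gone, and every atom of both reactants stands in the product. C3-C8 is a double bond in the ring, where the alkyne has a triple bond. N7 has a double bond to C1 and a single bond to C5.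

Only the level of the energy changes: the geometries are those of B3LYP-D3(BJ)/def2-SVP; the comparison is of electronic energies in the gas phase; a reaction energy is the difference between the separate, relaxed molecules of the two sides.

The reaction energy of this step is -85.7 kcal/mol at B3LYP/def2-SVP, -92.8 kcal/mol at B3LYP-D3(BJ)/def2-SVP: the reaction energy shifts by -7.1 kcal/mol.

For this class (296 counted steps), the median shift is -7.3 kcal/mol and eight of ten fall between -9.4 kcal/mol and -5.8 kcal/mol; among those counted, this step lies inside that span.

As to a further step of the class, the estimate of the reaction energy at B3LYP-D3(BJ)/def2-SVP is the value at B3LYP/def2-SVP less 7.3 kcal/mol; the margin is 2.1 kcal/mol (how far the span above reaches from its median); that margin is on the change of level alone.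

For this step the rule yields -85.7 kcal/mol less 7.3 kcal/mol, that is -93.0 kcal/mol; at B3LYP-D3(BJ)/def2-SVP the calculation gives -92.8 kcal/mol, 0.2 kcal/mol away, inside the margin.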